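Look at this step with me, class: `O=[C:9]1[CH:1]=[C:3](c2ccncc2)[C@@H:4]1Cl>>O=[C:9]=[CH:1]/[C:3](c1ccncc1)=[CH:4]/Cl`. What comes to mind on seeing it? The forecaster thought that this four-membered ring should open with an accessible barrier because a ketene would form. As drawn, from left to right, this step is an electrocyclic ring opening of a cyclobutenone to a vinylketene.

Now read the drawing with care. The reactant is a four-membered ring. Around it run the carbonyl carbon C9, the alkene carbons C1 and C3, and the saturated carbon C4. Chlorine stands on C4 and a pyridyl group on C3. In the product C9 is a ketene carbon, and C3 and C4 are doubly bonded. So C9-C4 breaks, C9-C1 rises to a double bond, C3-C4 rises to a double bond, and C1-C3 drops to a single bond.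

What would those two groups do to the height of the climb? The forecaster reasoned that the lone pairs of the chlorine would donate into the developing ketene end and lower the barrier. It expected the pyridyl group to conjugate with the emerging diene framework of the product. The forecaster inferred a figure for the barrier from the ring and these two groups.

And what should the transition state look like? The forecaster expected C9-C4 to stretch considerably from its starting value by the saddle point. The forecaster judged that the loss of that bond would stand slightly past the midpoint, and it pictured the ketene as still unfinished. The forecaster concluded that the transition state would be central.

Now to the calculation, and to the breaking bond. Its path runs from C9-C4 at 1.57 Å at the reactant end of the path to C9-C4 at 2.10 Å at the transition state. The forecast of 2.10 Å for C9-C4 came out exactly right, which counts as a hit.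

What sort of point have you reached there? The optimised structure has a single imaginary frequency of 569i cm-1, and along the path the bonds change in one stage.

Next come the energies. Barriers are counted from the reactant at its lowest located minimum; unless something else is named they are given in free energy (low modes after Grimme, 1 atm), in the gas phase, at B3LYP-D3(BJ)/def2-TZVP//B3LYP-D3(BJ)/def2-SVP. How does the whole step come out? For the step from ring to open chain you get a reaction energy of -3.5 kcal/mol in free energy (low modes after Grimme, 1 atm) between the separate, relaxed molecules of the two sides at B3LYP-D3(BJ)/def2-TZVP//B3LYP-D3(BJ)/def2-SVP in the gas phase.

What does a surrounding medium do to the climb? Two cases will do here. Going from the gas phase to the SMD (solvation model based on density) continuum model of acetonitrile at B3LYP-D3(BJ)/def2-SVP, in electronic energy, raises the barrier, counted from the reactant at its lowest located minimum, by 2.6 kcal/mol. Going from the gas phase to the SMD (solvation model based on density) continuum model of toluene at B3LYP-D3(BJ)/def2-SVP, in electronic energy, raises the barrier, counted from the reactant at its lowest located minimum, by 1.7 kcal/mol.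

Back to the height of the saddle point itself. The barrier in free energy (low modes after Grimme, 1 atm) above the reactant at its lowest located minimum in the gas phase, always with the saddle point and the minima on both sides as optimised at B3LYP-D3(BJ)/def2-SVP, comes to 21.4 kcal/mol at B3LYP-D3(BJ)/def2-SVP, 21.9 kcal/mol at B3LYP-D3(BJ)/6-31G(d), 24.0 kcal/mol at M06-2X/6-311+G(d,p), 25.5 kcal/mol at ωB97X-D/6-311+G(d,p) and 20.1 kcal/mol at B3LYP-D3(BJ)/def2-TZVP. The blind forecast of 26.0 kcal/mol for the barrier in free energy (low modes after Grimme, 1 atm) above the reactant at its lowest located minimum at B3LYP-D3(BJ)/def2-TZVP//B3LYP-D3(BJ)/def2-SVP in the gas phase came out 5.9 kcal/mol too high.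

One question remains, the look of the transition state. For that, by bond order is meant the Wiberg bond order in the IAO basis, by charge the IAO charge, at B3LYP-D3(BJ)/def2-SVP. Take the charges on the two atoms of the breaking bond as a pair. The ring carries 0.37 e on C9 at the reactant end of the path and -0.15 e on C4. The saddle point carries 0.40 e on C9 at the transition state and -0.24 e on C4.

How far have the bonds come? The saddle point has C9-C4 with a bond order of 0.40 and C9-C1 with a bond order of 1.34. Beside them stand C3-C4 with a bond order of 1.29 and C1-C3 with a bond order of 1.35. C9-C4 stands at 59% of its change in bond order. The blind forecast that the transition state would be central holds: the saddle point is central.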